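Read from the left of `C/[C:2]([CH3:8])=[C:6](C)/[CH:4]=[N:3]/c1ccc([N+](=O)[O-])cc1>>C[C:2](=[CH2:8])/[C:6](C)=[CH:4]\[NH:3]c1ccc([N+](=O)[O-])cc1`, H8 sits on C8, a methyl carbon bonded to C2. C2 carries a second methyl group and is double-bonded to C6. C6 bears a methyl group of its own and is bonded to C4, the imine carbon, which is double-bonded to N3. N3 carries an aryl ring with a nitro group para to the nitrogen.

As drawn, from left to right, this step is a [1,5] sigmatropic shift of hydrogen from a methyl group, cis to the imine carbon and facing the lone pair of nitrogen, to the nitrogen of a 1-azadiene, giving a dienamine.

H8-N3 forms and H8-C8 breaks. C8-C2 and C6-C4 each rise to a double bond, and C2-C6 and C4-N3 each drop to a single bond.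

From these structures, the forecaster reasoned that sharing the hydrogen between the two ends of the chain would be costly while the pi system reorganised. It thought that nitrogen would accept the hydrogen somewhat better than carbon. The forecaster assumed that allylic conjugation would activate the methyl hydrogens on C8 only weakly. It expected a barrier somewhat below that of an all-carbon chain. For the overall energy, the forecaster argued that the product would give up the strong imine bond and some alkene substitution. It thought that conjugation of the nitrogen lone pair with both the diene and the nitroaryl ring would repay part of that loss. The forecaster concluded that the product should lie above the reactant.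

How high the saddle point stands depends on what is quoted as its height. The setting, unless another is named: electronic energy, ωB97M-V/def2-TZVP//B3LYP-D3(BJ)/def2-SVP, the gas phase, with a barrier measured from the reactant at its lowest located minimum.

On that footing the calculation gives a 27.7 kcal/mol barrier in electronic energy above the reactant at its lowest located minimum at ωB97M-V/def2-TZVP//B3LYP-D3(BJ)/def2-SVP in the gas phase. The blind forecast of 31.0 kcal/mol for the barrier in electronic energy above the reactant at its lowest located minimum at ωB97M-V/def2-TZVP//B3LYP-D3(BJ)/def2-SVP in the gas phase turned out 3.3 kcal/mol too high.

The first correction brings a 25.0 kcal/mol barrier in electronic energy with zero-point energy above the reactant at its lowest located minimum at ωB97M-V/def2-TZVP//B3LYP-D3(BJ)/def2-SVP in the gas phase.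

The enthalpy of activation is the heat that must be taken up at constant pressure to bring the reactant to the transition state. For this step the computed value is a 24.3 kcal/mol barrier in enthalpy above the reactant at its lowest located minimum at ωB97M-V/def2-TZVP//B3LYP-D3(BJ)/def2-SVP in the gas phase.

Free energy enters with a 26.6 kcal/mol barrier in free energy (harmonic, 1 atm) above the reactant at its lowest located minimum at ωB97M-V/def2-TZVP//B3LYP-D3(BJ)/def2-SVP in the gas phase, and the other standard state gives a 26.6 kcal/mol barrier in free energy (harmonic, 1 M) above the reactant at its lowest located minimum at ωB97M-V/def2-TZVP//B3LYP-D3(BJ)/def2-SVP in the gas phase. The low modes, treated separately, yield a 26.0 kcal/mol barrier in free energy (low modes after Grimme, 1 atm) above the reactant at its lowest located minimum at ωB97M-V/def2-TZVP//B3LYP-D3(BJ)/def2-SVP in the gas phase, and the other standard state then gives a 26.0 kcal/mol barrier in free energy (low modes after Grimme, 1 M) above the reactant at its lowest located minimum at ωB97M-V/def2-TZVP//B3LYP-D3(BJ)/def2-SVP in the gas phase.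

The count can also start elsewhere. The minimum at the reactant end of the path is a starting point of its own, and from it the calculation has a 27.7 kcal/mol barrier in electronic energy above the minimum at the reactant end of the path at ωB97M-V/def2-TZVP//B3LYP-D3(BJ)/def2-SVP in the gas phase.

The step leads to the dienamine. The path shows a -0.7 kcal/mol reaction energy in electronic energy between the minima at the two ends of the path at ωB97M-V/def2-TZVP//B3LYP-D3(BJ)/def2-SVP in the gas phase. The species show a -0.7 kcal/mol reaction energy in electronic energy between the reactant and the product, each at its lowest located minimum at ωB97M-V/def2-TZVP//B3LYP-D3(BJ)/def2-SVP in the gas phase. The geometry method gives a -1.5 kcal/mol reaction energy in electronic energy between the minima at the two ends of the path at B3LYP-D3(BJ)/def2-SVP in the gas phase. The blind forecast of 4.0 kcal/mol for the reaction energy in electronic energy between the reactant and the product, each at its lowest located minimum at ωB97M-V/def2-TZVP//B3LYP-D3(BJ)/def2-SVP in the gas phase turned out 4.7 kcal/mol too high.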